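`CO[CH:6]=[C:3]=O.CC(F)=[C:8]=[O:5]`

Two new bonds have to be made here: C6-C8 and C3-O5. In `CO[CH:6]=[C:3]=O`, C6 carries the methoxy group and a hydrogen and is doubly bonded to C3. In `CC(F)=[C:8]=[O:5]`, C8 is doubly bonded to O5 and also to the carbon bearing the methyl group and the fluorine. C6-C3 drops to a single bond, and C8-O5 drops to a single bond. The two molecules lose no atom on the way. The product `CO[C@H]1C(=O)O/C1=C(\C)F` has a four-membered ring, with one ring oxygen, a ring carbonyl group and an outer double bond to the carbon bearing methyl and fluorine.

As drawn, from left to right, this step is a [2+2] cycloaddition of two ketenes to a 4-alkylidene beta-lactone (the diketene type).

Anyone planning to run this wants one number from the calculation: how high is the climb to the saddle point? That sounds simple, yet one saddle point can carry several numbers, all of them correct. Where does the count start? How far does the number move when the method changes on the same geometries? And what does a surrounding solvent do to it?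

What follows is electronic energy at ωB97M-V/def2-TZVP on geometries from B3LYP-D3(BJ)/def2-SVP in the gas phase wherever nothing else is named, with each barrier counted from the separated molecules. The step from the two ketenes to the ring has a barrier of 7.2 kcal/mol in electronic energy above the separated molecules at ωB97M-V/def2-TZVP//B3LYP-D3(BJ)/def2-SVP in the gas phase.

Two molecules that meet pass through a minimum on the way in, and that minimum is a starting point of its own: the path from it has a barrier of 9.7 kcal/mol in electronic energy above the complex of the two partners at ωB97M-V/def2-TZVP//B3LYP-D3(BJ)/def2-SVP in the gas phase.

The two starting points can also be set side by side on the method that produced the geometries. Counted from the complex of the two partners the barrier in electronic energy at B3LYP-D3(BJ)/def2-SVP in the gas phase is 5.2 kcal/mol higher than counted from the separated molecules. Keep basis-set superposition in mind: with a double-zeta basis, partners that sit close use each other's basis functions, so the complex and the saddle point both come out a few kcal/mol too low relative to the separated molecules.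

Now keep the geometries and the starting point at the separated molecules, and change the method alone. On the geometries optimised at B3LYP-D3(BJ)/def2-SVP, the saddle point's and those of the minima on both sides, the barrier in electronic energy above the separated molecules in the gas phase comes to 3.1 kcal/mol at B3LYP-D3(BJ)/def2-SVP, 2.0 kcal/mol at PBE0-D3(BJ)/def2-SVP, 8.6 kcal/mol at ωB97X-D/6-311+G(d,p) and 7.2 kcal/mol at ωB97M-V/def2-TZVP. Take the geometry's own method as the reference and compare one of the others with it. In electronic energy in the gas phase, the change from B3LYP-D3(BJ)/def2-SVP to ωB97X-D/6-311+G(d,p)//B3LYP-D3(BJ)/def2-SVP raises the barrier, counted from the separated molecules, by 5.5 kcal/mol.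

The last question is what a surrounding medium does to the count, with two continuum models for each of two solvents. Going from the gas phase to a conductor-like polarizable continuum model of toluene at B3LYP-D3(BJ)/def2-SVP, in electronic energy, moves the barrier, counted from the separated molecules, by 0.2 kcal/mol, which counts as about the same, and going from the gas phase to the SMD (solvation model based on density) continuum model of toluene at B3LYP-D3(BJ)/def2-SVP, in electronic energy, moves the barrier, counted from the separated molecules, by 0.5 kcal/mol, which counts as about the same. Acetonitrile is the other solvent: going from the gas phase to a conductor-like polarizable continuum model of acetonitrile at B3LYP-D3(BJ)/def2-SVP, in electronic energy, moves the barrier, counted from the separated molecules, by 0.3 kcal/mol, which counts as about the same, and going from the gas phase to the SMD (solvation model based on density) continuum model of acetonitrile at B3LYP-D3(BJ)/def2-SVP, in electronic energy, lowers the barrier, counted from the separated molecules, by 1.1 kcal/mol.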